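The question is how high the barrier of `O=[c:8]1[o:5][n:6][c:7]([CH2:1]CCc2ccccc2)[o:4]1>>O=[C:8]=[O:5].c1ccc(CC[CH2:1][N:6]=[C:7]=[O:4])cc1` lies and what its transition state looks like.

The forecaster judged N6-O5 to be the weakest link of the ring. As drawn, from left to right, this step is a loss of carbon dioxide from a dioxazolone to an isocyanate (the Lossen type). The drawn ring has five atoms: C8, O5, N6, C7 and O4. C8 carries the exocyclic oxygen, and C7 carries a chain of three carbons, joined through C1, that ends in a phenyl ring. Three drawn bonds break: C1-C7, N6-O5 and C8-O4. One new bond forms: C1-N6. So C8 leaves with O5 and its exocyclic oxygen as carbon dioxide, while C1 moves from C7 to N6 and C7 stays joined to N6 and O4 in the isocyanate.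

The forecaster reasoned that forming the second carbon-oxygen double bond of carbon dioxide would partly offset the breaking of C8-O4. It argued that the primary alkyl group would offer no lone pair to support a bridged arrangement, and that its shift would therefore cost energy. The forecaster thought the phenyl ring at the far end of the chain too remote to help. It reasoned that C1 would move only once the nitrogen had started to lose electron density to O5. The forecaster inferred a value for the barrier from these considerations. The forecaster pictured N6-O5 as already largely broken at the transition state. It pictured C1 as partly bridging C7 and N6, and it pictured C1-C7 as lengthened. The forecaster reasoned that the transition state would be central, because the bond-breaking would be advanced in some coordinates while the new C1-N6 bond would still be long.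

Now to the calculation, beginning with the energy. Energies are given in electronic energy at ωB97M-V/def2-TZVP//B3LYP-D3(BJ)/def2-SVP in the gas phase, unless something else is named, and a barrier is counted from the reactant at its lowest located minimum. The calculation gives a barrier in electronic energy above the reactant at its lowest located minimum at ωB97M-V/def2-TZVP//B3LYP-D3(BJ)/def2-SVP in the gas phase that comes to 42.8 kcal/mol. The blind forecast of 32.0 kcal/mol for the barrier in electronic energy above the reactant at its lowest located minimum at ωB97M-V/def2-TZVP//B3LYP-D3(BJ)/def2-SVP in the gas phase lies 10.8 kcal/mol under the calculated value. For the whole step, the energy comes to a reaction energy of -35.2 kcal/mol in electronic energy between the separate, relaxed molecules of the two sides at ωB97M-V/def2-TZVP//B3LYP-D3(BJ)/def2-SVP in the gas phase.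

The geometry comes next, and the saddle point has a single imaginary frequency of 397i cm-1. The ring starts with N6-O5 measuring 1.41 Å at the reactant end of the path, and the saddle point shows N6-O5 measuring 1.93 Å at the transition state. The forecast of 1.85 Å for N6-O5 is 0.08 Å shorter than the calculated value and counts as a hit. The chain starts out attached with C1-C7 measuring 1.49 Å at the reactant end of the path, and the optimised saddle point has C1-C7 measuring 1.57 Å at the transition state. For the carbon that migrates, the forecast of 1.90 Å for C1-C7 is 0.33 Å longer than the calculated value. The other ring bond that breaks starts with C8-O4 measuring 1.38 Å at the reactant end of the path and stands at the saddle point with C8-O4 measuring 2.21 Å at the transition state. The new bond appears in the saddle point with C1-N6 measuring 2.21 Å, and the isocyanate has C1-N6 measuring 1.43 Å at the product end of the path.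

How far has each bond come? The bond orders are of Wiberg's kind, in the IAO basis and the charges are IAO charges, at B3LYP-D3(BJ)/def2-SVP. The bond order of C8-O4 at the transition state, 0.16, is smaller than that of N6-O5, 0.35. The bond order of C1-C7 at the transition state, 0.82, is larger than that of N6-O5, 0.35. Among the bonds that stay in the fragments, the computed structure has a bond order of 1.53 for C7-O4 at the transition state and a bond order of 1.69 for O5-C8. The oxygen O4 carries -0.30 e on O4 at the reactant end of the path and -0.48 e on O4 at the transition state.

The motion across the saddle point can be split by bond. N6-O5 makes up 46% of the stretching of the four forming and breaking bonds in the imaginary mode, and C8-O4 makes up 37% of the stretching of the four forming and breaking bonds in the imaginary mode. C1-N6 makes up 15% of the stretching of the four forming and breaking bonds in the imaginary mode, and C1-C7 makes up 3% of the stretching of the four forming and breaking bonds in the imaginary mode. In terms of progress, C8-O4 has made 84% of its change in bond order at the transition state, and N6-O5 has made 65% of its change in bond order. For the migrating group, C1-C7 has made 20% of its change in bond order, and C1-N6 has made 13% of its change in bond order. The path has a single stage. Across all four bonds, on average the four forming and breaking bonds stand at 46% of their change in bond order at the transition state. The blind forecast that the transition state would be central holds: the saddle point is central.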